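Take first what the forecaster could see: the structures, the bonds that change, the level, the medium and what was asked. It could see no number of the calculation. The reaction as drawn is `N1(Cc2ccccc2)CCC(CC1)CCNc1c(C#N)c(-c2ccccc2)c([c:6]([Cl:4])n1)C#N.c1[c:7](cccc1)[O-:1]>>c1cccc(-c2c(C#N)c(n[c:6]([O:1][c:7]3ccccc3)c2C#N)NCCC2CCN(CC2)Cc2ccccc2)c1.[Cl-:4]`. The change drawn is an attack by an anionic nucleophile at an aromatic carbon that bears a halogen. C6 bears Cl4 and is bonded to the ring nitrogen. O1 bears the negative charge of the phenoxide and is bonded to C7. On the product side C6-O1 has formed, C6-Cl4 has broken, and chloride stands alone as the second product.

What has to be known to guess a barrier from this? The forecaster reasoned that C6 was strongly activated. It reasoned that negative charge pushed into the ring could spread onto the ring nitrogen and both cyano groups. It also reasoned that chloride would leave easily from any adduct. The forecaster expected the highest point to be the approach of oxygen to C6. The forecaster judged phenoxide a delocalized and weak nucleophile, so that approach should have its price. It expected the attraction between the two partners to be partly given up at the transition state.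

And the two changing bonds? The forecaster expected the forming carbon-oxygen bond to be long at the saddle point. It expected the carbon-chlorine bond to be stretched only moderately, because ring delocalization should take up the incoming charge before chloride leaves.

Each of these guesses needs a number to test it, so where do the numbers come from? Both energies and geometries stem from a neural network potential, OrbMol v2. Here gas-phase electronic energy is meant, counted from the complex of both partners, unless noted.

How high is the step? The computation shows a 9.0 kcal/mol barrier. The blind forecast of 10.0 kcal/mol for the barrier lies 1.0 kcal/mol over the calculated value. The step as a whole has a reaction energy that comes to -22.3 kcal/mol from one end of the path to the other, the products staying together as one complex. The path began from one starting conformer.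

The saddle point itself needs a closer look, and two measures are wanted there. Charges and Wiberg bond orders come from GFN2-xTB. Has charge moved between the partners? The phenoxide has given up charge at the saddle point, and the substrate has taken up charge at the saddle point.

How close is O1 to C6? The optimised structures have C6-O1 measuring 1.35 Å at the product end of the path, against a C6-O1 distance of 2.05 Å at the saddle point. The forecast of 1.90 Å for C6-O1 is 0.15 Å shorter than the calculated value. What do the bonds at O1 show? The saddle point has C6-O1 with a bond order of 0.30 and C7-O1 with a bond order of 1.29.

That leaves the bond that must break. Its bond order gives C6-Cl4 with a bond order of 0.96. Its distances are a C6-Cl4 distance of 1.73 Å in the path's first minimum and a C6-Cl4 distance of 1.75 Å at the saddle. The forecast of 1.88 Å for C6-Cl4 is 0.13 Å longer than the calculated value. The potential aims to copy ωB97M-V with def2-TZVPD. The energy of the saddle point was lowered by three tenths of a kcal/mol, a shift fitted to DFT on similar steps.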